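Notes to self on the hydrogen shift in `C1N[C:6](=[O:9])[N:2]2[C@@H]1[CH2:3]2`, going to `C1N[C:6]([OH:9])=[N+:2]2[C@@H]1[CH-:3]2`.

Start with what is drawn. The reactant is a bicycle in which a three-membered ring shares the bond from N2 to the stereocentre with a five-membered ring. C3 is the methylene carbon of the three-membered ring and carries H3. N2 is bonded to C3, to the stereocentre and to the carbonyl carbon C6. C6 bears O9 and a second nitrogen that has its own hydrogen. So the chain C3, N2, C6, O9 links the carbon that holds H3 to the oxygen that ends up with it, and with H3 these atoms make a ring of five atoms in the transition state. C3-H3 breaks and O9-H3 forms. As drawn, O9-C6 drops to a single bond and C6-N2 rises to a double bond. The product is drawn with a positive formal charge on N2 and a negative one on C3, right next to each other.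

Now what one would expect from the drawings alone. The forecaster reasoned that the cost should lie in the product, a carbanion on a three-membered ring beside a positive nitrogen. It thought that such separated charge would get no help in the gas phase, so the product should lie high above the reactant. The forecaster argued that a carbon of no acidity handing its hydrogen to a weakly basic oxygen should carry a high barrier. The forecaster inferred that the transition state should look like the product and would therefore be late. It reasoned that the loss of the carbon-hydrogen bond should control the ascent, with the new bond to oxygen expected to catch up only near the top. A single smooth passage over one saddle was expected, with no shelf on the way.

Conventions for what comes next: energies are given in electronic energy at B3LYP-D3(BJ)/def2-SVP in the gas phase, unless something else is named, and a barrier is counted from the minimum at the reactant end of the path. Also, by bond order is meant the Wiberg bond order in the IAO basis, by charge the IAO charge.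

Walking the path from the reactant end, the thing to watch is where H3 stands between C3 and O9. At the top of the profile the calculation gives this position for it: 46% into the stretch of the path in which the bonds change, the electronic energy at B3LYP-D3(BJ)/def2-SVP in the gas phase stands at 122.7 kcal/mol above the minimum at the reactant end of the path; O9-H3 is 1.38 Å long (bond order 0.38), C3-H3 is 1.53 Å long (0.46). On the sequence of the two bonds to H3: the blind forecast that C3-H3 would change before O9-H3 along the path does not hold: along the path C3-H3 and O9-H3 change together. On the place of the saddle: the forecast that the transition state would be late does not hold: judged by how far the bond changes have come, the transition state is central.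

How high is that saddle? The calculation gives a barrier of 122.7 kcal/mol in electronic energy above the minimum at the reactant end of the path at B3LYP-D3(BJ)/def2-SVP in the gas phase. A single-point energy on the same geometry gives a barrier of 120.2 kcal/mol in electronic energy above the minimum at the reactant end of the path at ωB97M-V/def2-TZVP//B3LYP-D3(BJ)/def2-SVP in the gas phase. On the height: the blind forecast of 55.0 kcal/mol for the barrier in electronic energy above the minimum at the reactant end of the path at B3LYP-D3(BJ)/def2-SVP in the gas phase came out 67.7 kcal/mol too low.

Beyond the saddle, look at how H3 has settled on O9 and what energy remains near the product end. There, 97% into the stretch of the path in which the bonds change, the electronic energy at B3LYP-D3(BJ)/def2-SVP in the gas phase stands at 98.7 kcal/mol above the minimum at the reactant end of the path; O9-H3 is 0.99 Å long (bond order 0.77), C3-H3 is 2.12 Å long (0.06).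

What about a shelf or a second phase anywhere along the way? On the course of the path: the blind forecast that the path would run in one stage holds: along the path the bonds change in one stage.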